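Let us look at what sits where in `N#Cc1ccc([N:5]=[N+:9]=[N-:3])cc1.c1coc([C:8]#[CH:4])n1>>N#Cc1ccc(-[n:5]2[n:9][n:3][c:8](-c3ncco3)[cH:4]2)cc1`. The chain N5, N9, N3 is the azide. N5 carries a benzene ring with a cyano group at the opposite ring position, while N3 at the far end of the chain carries no substituent. In the alkyne, C4 bears only its hydrogen, and C8 bears the oxazole ring, attached through the ring carbon that lies between oxygen and nitrogen. Across the arrow, N5-C4 forms and N3-C8 forms, so the azide chain and the two alkyne carbons close up into one ring.

The step drawn here, read from left to right, is a 1,3-dipolar cycloaddition of an azide to an alkyne.

How high is the climb to the saddle point? And what do we mean by that number: which kind of energy, and counted from where?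

We start from a stated convention, and that is the setting, unless another is named: electronic energy, ωB97M-V/def2-TZVP//B3LYP-D3(BJ)/def2-SVP, the gas phase, with a barrier measured from the separated molecules. From the two molecules far apart, the calculation arrives at a 19.7 kcal/mol barrier above the separated molecules, in electronic energy at ωB97M-V/def2-TZVP//B3LYP-D3(BJ)/def2-SVP in the gas phase.

Now we walk along the kinds of energy, one at a time. With zero-point energy in the count we write a 20.1 kcal/mol barrier above the separated molecules, in electronic energy with zero-point energy at ωB97M-V/def2-TZVP//B3LYP-D3(BJ)/def2-SVP in the gas phase. Enthalpy comes next, with a 20.0 kcal/mol barrier above the separated molecules, in enthalpy at ωB97M-V/def2-TZVP//B3LYP-D3(BJ)/def2-SVP in the gas phase.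

The free energy of activation is the difference in free energy between the saddle point and the starting point, the quantity that transition state theory places in the exponent of the rate constant.

The board now carries a 31.2 kcal/mol barrier above the separated molecules, in free energy (harmonic, 1 atm) at ωB97M-V/def2-TZVP//B3LYP-D3(BJ)/def2-SVP in the gas phase. Treating the low modes after Grimme, we have a 33.2 kcal/mol barrier above the separated molecules, in free energy (low modes after Grimme, 1 atm) at ωB97M-V/def2-TZVP//B3LYP-D3(BJ)/def2-SVP in the gas phase. Moving the standard state, with the harmonic treatment again, we reach a 29.3 kcal/mol barrier above the separated molecules, in free energy (harmonic, 1 M) at ωB97M-V/def2-TZVP//B3LYP-D3(BJ)/def2-SVP in the gas phase. The Grimme treatment in that same standard state stands at a 31.3 kcal/mol barrier above the separated molecules, in free energy (low modes after Grimme, 1 M) at ωB97M-V/def2-TZVP//B3LYP-D3(BJ)/def2-SVP in the gas phase.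

Next comes the zero of the count. The two partners can meet in a complex, and the count can begin there instead. From that complex the computed climb is a 24.8 kcal/mol barrier above the complex of the two partners, in electronic energy at ωB97M-V/def2-TZVP//B3LYP-D3(BJ)/def2-SVP in the gas phase. In free energy the same start carries a 25.8 kcal/mol barrier above the complex of the two partners, in free energy (harmonic, 1 M) at ωB97M-V/def2-TZVP//B3LYP-D3(BJ)/def2-SVP in the gas phase.

How far apart do the two zeros lie at the level of the geometries? Counted from the complex of the two partners the barrier in electronic energy at B3LYP-D3(BJ)/def2-SVP in the gas phase is 7.4 kcal/mol higher than counted from the separated molecules. One caution: in a basis of this size each partner borrows the other's basis functions once the two are close, which lowers the complex and the transition state by a few kcal/mol against the separated molecules (basis-set superposition).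

Where does the step lead? The path ends in a -65.7 kcal/mol reaction energy between the minima at the two ends of the path, in electronic energy at B3LYP-D3(BJ)/def2-SVP in the gas phase. The step delivers a -69.1 kcal/mol reaction energy between the minima at the two ends of the path, in electronic energy at ωB97M-V/def2-TZVP//B3LYP-D3(BJ)/def2-SVP in the gas phase.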